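The exam question: in which two orientations can the azide `CS(=O)(=O)[N:8]=[N+:9]=[N-:4]` add to the alkyne `[CH:3]#[C:2]c1ccco1`, and what does the calculation find for the two transition states?

As drawn, the azide is a chain of three nitrogens. N8 carries the methylsulfonyl group, N9 stands in the middle, and N4 at the open end carries no substituent. The alkyne has two carbons joined by a triple bond: C2 carries the furan ring, attached through the ring carbon next to oxygen, and C3 carries hydrogen. Both ends of the azide chain can bond to the alkyne, and each end can take either alkyne carbon, so two products can arise from the same pair of molecules.

One orientation is drawn as `CS(=O)(=O)[N:8]=[N+:9]=[N-:4].c1coc([C:2]#[CH:3])c1>>CS(=O)(=O)[n:8]1[n:9][n:4][c:2](-c2ccco2)[cH:3]1`. Here the new bonds are N8-C3 and N4-C2, and the substituted carbon ends up joined to the terminal nitrogen. The other is drawn as `CS(=O)(=O)[N:8]=[N+:9]=[N-:4].c1coc([C:2]#[CH:3])c1>>CS(=O)(=O)[n:8]1[n:9][n:4][cH:3][c:2]1-c1ccco1`. Here the new bonds are N8-C2 and N4-C3, and the substituted carbon ends up joined to the substituted nitrogen. Two bonds form in each case, and each product holds a five-membered ring of three nitrogens and two carbons. In one product, `CS(=O)(=O)[n:8]1[cH:3][c:2](-c2ccco2)[n:4][n:9]1`, the carbon bonded to N8 is C3 and carries hydrogen; in the other, `CS(=O)(=O)[n:8]1[n:9][n:4][cH:3][c:2]1-c1ccco1`, it is C2 and carries the furan ring.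

By bond order is meant the Wiberg bond order in the IAO basis, at B3LYP-D3(BJ)/def2-SVP. What is open comes down to these questions. How long are the forming bonds at each transition state, and what share of their change in bond order have they made? How high is each barrier? Do the two barriers separate the orientations?

Start with the path that joins N4 to C2. The optimised structure has lengths of 2.16 Å for N8-C3 and 2.24 Å for N4-C2 at the transition state of the substituted carbon at terminal nitrogen path. In the calculation, on average the two forming bonds stand at 22% of their change in bond order.

Now the path that joins N8 to C2. Its optimised structure has lengths of 2.32 Å for N8-C2 and 2.05 Å for N4-C3 at the transition state of the substituted carbon at substituted nitrogen path. Here too, in the calculation, on average the two forming bonds stand at 22% of their change in bond order.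

Both orientations set out from the same two molecules. How high does each barrier come out? Here the level is ωB97M-V/def2-TZVP//B3LYP-D3(BJ)/def2-SVP in the gas phase, energies are told in electronic energy and a barrier is measured from the separated molecules, save where something else is named. The calculation finds that the barrier in electronic energy above the separated molecules at ωB97M-V/def2-TZVP//B3LYP-D3(BJ)/def2-SVP in the gas phase on the substituted carbon at substituted nitrogen path, 19.5 kcal/mol, and that on the substituted carbon at terminal nitrogen path, 19.0 kcal/mol, are about the same. Put as a gap, the barrier in electronic energy above the separated molecules at ωB97M-V/def2-TZVP//B3LYP-D3(BJ)/def2-SVP in the gas phase of the substituted carbon at terminal nitrogen path and that of the substituted carbon at substituted nitrogen path lie 0.5 kcal/mol apart, which counts as about the same. On the question of orientation, the substituted carbon at terminal nitrogen path and the substituted carbon at substituted nitrogen path lie too close to name a winner.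

What sets the two transition states apart? As for their position, the transition state is early in both paths. How evenly do the two forming bonds change in each? In the computed structures, the synchronicity at the transition state of the substituted carbon at substituted nitrogen path, 0.75, is smaller than that at the transition state of the substituted carbon at terminal nitrogen path, 0.97. Bond by bond, at the transition state of the substituted carbon at terminal nitrogen path, N8-C3 and N4-C2 are about equally far along.

Then come the two products. Computed for these, the reaction energy in electronic energy between the separate, relaxed molecules of the two sides at ωB97M-V/def2-TZVP//B3LYP-D3(BJ)/def2-SVP in the gas phase on the substituted carbon at terminal nitrogen path, -67.7 kcal/mol, is lower than that on the substituted carbon at substituted nitrogen path, -64.6 kcal/mol. In the method that supplied the geometries, the barrier in electronic energy above the separated molecules at B3LYP-D3(BJ)/def2-SVP in the gas phase on the substituted carbon at substituted nitrogen path, 11.9 kcal/mol, is lower than that on the substituted carbon at terminal nitrogen path, 13.1 kcal/mol.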